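Look at `N#[C:2][CH2:7][CH2:5][O:8]O` with me. On first seeing it, the forecaster pictured a closed loop of reacting atoms, with the cyano group passing from carbon to the peroxide oxygen and the two-carbon unit expelled.

What can you read off the drawing yourself? C2 is the carbon of the cyano group and is bonded to C7. C7 is bonded to C5, and C5 carries O8, which bears the hydroxyl end of the hydroperoxide. On the product side stand `[CH2:7]=[CH2:5]` and `N#[C:2][O:8]O`. O8-C2 forms. C7-C2 breaks, and C5-O8 breaks. C5-C7 rises to a double bond.

How did the reasoning go on? The forecaster argued that a loop this small should be costly, since the orbitals would align poorly. It reasoned that the pi system of the cyano carbon could take up the incoming oxygen from the side and ease the climb somewhat. The forecaster judged that O8 would be a reluctant nucleophile, and it thought that C5 would offer nothing to steady a developing charge. From all this it expected a barrier above what pericyclic reactions usually ask. The forecaster thought that the energy balance would push the saddle point toward the products, but it reasoned that the even motion of the four atoms would keep it in the middle. A central transition state was what it expected. Both the new bond to oxygen and the departing carbon-carbon bond should then stand about midway between bonded and separated.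

Now to the optimised saddle point, where the reacting atoms form a ring of four atoms. Start with the new bond: the geometry has O8-C2 measuring 1.53 Å at the transition state. The forecast of 1.95 Å for O8-C2 came out 0.42 Å too long. And the bond that lets the cyano group go? It starts out with C7-C2 measuring 1.46 Å at the reactant end of the path, and the saddle point shows C7-C2 measuring 1.65 Å at the transition state. On this distance, the forecast of 2.05 Å for C7-C2 came out 0.40 Å too long. The third bond of the ring goes from C5-O8 measuring 1.41 Å at the reactant end of the path to C5-O8 measuring 1.98 Å at the transition state.

How far has each bond come? A word on terms: by bond order is meant the Wiberg bond order in the IAO basis, by charge the IAO charge, at B3LYP-D3(BJ)/def2-SVP. In the calculation O8-C2 stands at 60% of its change in bond order at the transition state, while C5-O8 stands at 59% of its change in bond order. For the carbon-carbon bond, C7-C2 stands at 31% of its change in bond order. You can also ask for the mean: the three forming and breaking bonds have made 50% of their change in bond order on average. Where does that place the saddle point on the path? The blind forecast that the transition state would be central holds: the saddle point is central.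

How high is the climb? You need the convention before any energy: what follows is electronic energy at ωB97M-V/def2-TZVP on geometries from B3LYP-D3(BJ)/def2-SVP in the gas phase wherever nothing else is named, with each barrier counted from the minimum at the reactant end of the path. The computed path has an 84.2 kcal/mol barrier in electronic energy above the minimum at the reactant end of the path at ωB97M-V/def2-TZVP//B3LYP-D3(BJ)/def2-SVP in the gas phase. As for the height, the blind forecast of 60.0 kcal/mol for the barrier in electronic energy above the minimum at the reactant end of the path at ωB97M-V/def2-TZVP//B3LYP-D3(BJ)/def2-SVP in the gas phase came out 24.2 kcal/mol too low.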